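Begin with what is drawn: `c1(/[CH:8]=[CH:3]/C(OCCn2c(C)ncc2[N+]([O-])=O)=O)c(F)cccc1.[cH:2]1[cH:5]o[cH:4][cH:1]1>>c1(F)ccccc1[C@@H:8]1[C@H:4]2[CH:1]=[CH:2][C@H:5](O2)[C@H:3]1C(=O)OCCn1c(cnc1C)[N+]([O-])=O`. The substrate carries the ester group on C3 and a fluorinated aryl ring on C8, with C3 and C8 joined by a double bond. Beyond the ester oxygen, a two-carbon chain runs to a nitroimidazole ring. The furan is a five-membered ring with one oxygen. That oxygen is bonded to C4 and C5, and C1 and C2 complete the ring. In the product C8-C4 forms and C3-C5 forms, which gives a new ring bridged by the oxygen. C3-C8 becomes single and C1-C2 becomes a double bond. The drawing shows a Diels-Alder reaction.

The forecaster had the structures, the bonds that change, the method and what was asked, but no number. The forecaster reasoned that the furan should be a poor partner, because the step would cost it its aromatic stabilization. It judged that a single ester group would activate the alkene only moderately. The forecaster expected the aryl group on C8 to add hindrance and to lose part of its conjugation with the alkene. The barrier should therefore be clearly higher than for a simple acrylate. The forecaster also expected the furan to give up contact with the aryl ring, the ester or the nitroimidazole ring, and that loss should add to the barrier.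

For the two new bonds, the forecaster reasoned that the ester would polarize the alkene and make C8 the electrophilic end. It expected the furan to attack there first, with negative charge spreading onto the ester group at C3. That should give a shorter C8-C4 and a longer C3-C5. The forecaster thought the aryl group would work against this, and it expected a smaller difference than in an acrylate. C8-C4 should remain the shorter of the two. The forecaster reasoned that an unreactive furan should give a fairly late transition state.

Now the calculation. The source of the energies and coordinates is OrbMol v2, which is a neural network potential. The potential aims to copy ωB97M-V with def2-TZVPD. A small network taught on similar steps at the potential's target DFT level corrected geometries and energies alike. Gas-phase electronic energy is meant, measured from the partners' complex. The charges and the Wiberg bond orders come from GFN2-xTB.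

For the step as drawn the calculation gives a barrier that comes to 24.3 kcal/mol. The blind guess of 27.0 kcal/mol for the barrier turned out 2.7 kcal/mol too high. The reaction as a whole comes with an energy of reaction of -5.4 kcal/mol from one end of the path to the other. On the product side the computed structure shows C8-C4 at 1.57 Å at the product end of the path and C3-C5 at 1.57 Å at the end of the path. The start is one located arrangement of the partners, in one conformer, which need not be the lowest.

How far have the bonds changed at the saddle point? The structure there has C8-C4 with a bond order of 0.42 in the transition structure and C3-C5 with a bond order of 0.34. The alkene carbons show C3-C8 with a bond order of 1.37. Around the furan ring come C4-C1 with a bond order of 1.28, C1-C2 with a bond order of 1.57 and C2-C5 with a bond order of 1.30.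

Now the distances. The calculation places C8-C4 at 2.03 Å at the transition state. The forecast of 2.08 Å for C8-C4 ended up 0.05 Å too long. The other new bond comes out with C3-C5 measuring 2.16 Å at the saddle. The forecast of 2.28 Å for C3-C5 came out 0.12 Å too long. The carbonyl group on the alkene lies under the diene (endo), and the other approach is not told here.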